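What happens in the step `O=C1CC[N+:1](=[CH2:2])[N-:7]1.C[C:4]#[C:8]c1c(F)c(F)c(F)c(F)c1F>>C[C:4]1=[C:8](c2c(F)c(F)c(F)c(F)c2F)[N:7]2C(=O)CC[N:1]2[CH2:2]1`, how high is its barrier and what does its transition state look like?

The forecaster could see the two structures, the bonds that change, the level and the medium; it could see no number of the calculation. The step drawn here, read from left to right, is a 1,3-dipolar cycloaddition of an azomethine imine to an alkyne. Partner A is `[CH2:2]=[N+:1]1CCC(=O)[N-:7]1`, which bears N1, C2 and N7, and partner B is `C[C:4]#[C:8]c1c(F)c(F)c(F)c(F)c1F`, which bears C4 and C8. In partner A, N1 carries the positive charge and a drawn double bond to the methylene carbon C2. N7 carries the negative charge and stands between N1 and the carbonyl group. In partner B, C4 bears the methyl group and C8 bears the pentafluorophenyl ring. As drawn, C2-C4 and N7-C8 form, C2-N1 drops to a single bond and C4-C8 drops to a double bond.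

From these structures the forecaster reasoned that C2 would be the electrophilic end of partner A and N7 the nucleophilic end. It thought that delocalisation into the carbonyl group would deactivate N7 somewhat. It expected the methyl group to push some density onto C4 (probably a mistake, as a methyl group shifts π density towards the far carbon, here C8) and the pentafluorophenyl group to polarise the triple bond. The forecaster concluded that pairing C4 with C2 would put C2-C4 ahead of N7-C8 at the transition state. It expected N7-C8 to stay a good deal longer than C2-C4 there.

For the barrier it reasoned that acyl-stabilised dipoles of this class would be moderately reactive. It thought that an alkyne would be a little harder to engage than an alkene. It expected the pentafluorophenyl group to lower the empty orbital of partner B. It assumed a strongly exothermic step. It reasoned that counting from the complex of the two partners would add to the climb. From the exothermic step and the fairly long forming bonds the forecaster concluded that the transition state should be central.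

The saddle point on this path has a single imaginary frequency of 363i cm-1. Its optimised structure has a C2-C4 distance of 2.09 Å at the transition state. The forecast of 2.20 Å for C2-C4 proved 0.11 Å too long, which counts as a hit. The other forming bond comes in with an N7-C8 distance of 2.51 Å. The forecast of 2.50 Å for N7-C8 proved 0.01 Å too short, which counts as a hit. The product end of the path has a C2-C4 distance of 1.52 Å at the product end of the path and an N7-C8 distance of 1.40 Å.

By bond order is meant the Wiberg bond order in the IAO basis, by charge the IAO charge, at B3LYP-D3(BJ)/def2-SVP. The forming bonds appear at the saddle point as C2-C4 with a bond order of 0.39 at the transition state and N7-C8 with a bond order of 0.17. Beside them stand C2-N1 with a bond order of 1.37 and C4-C8 with a bond order of 2.38. C2-C4 has covered 39% of the way to its product bond order, and N7-C8 has covered 16% of the way to its product bond order. On average the two forming bonds stand at 27% of their change in bond order. The blind forecast that the transition state would be central does not hold: this is an early transition state. The path has a single stage, and C2-C4 makes up 89% of the stretching of the two forming bonds in the imaginary mode. The same structure has a synchronicity of 0.57 at the transition state.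

The energies come next. Energies are given in electronic energy at PBE0-D3(BJ)/def2-TZVP//B3LYP-D3(BJ)/def2-SVP in the gas phase and a barrier is counted from the complex of the two partners, unless something else is named. The step as a whole has a reaction energy that comes to -48.8 kcal/mol in electronic energy between the minima at the two ends of the path at PBE0-D3(BJ)/def2-TZVP//B3LYP-D3(BJ)/def2-SVP in the gas phase. For the climb, with the saddle point and the minima on both sides kept as optimised at B3LYP-D3(BJ)/def2-SVP, the barrier in electronic energy above the complex of the two partners in the gas phase comes to 14.8 kcal/mol at B3LYP-D3(BJ)/def2-SVP, 13.8 kcal/mol at B3LYP/6-31G(d), 18.3 kcal/mol at M06-2X/6-311+G(d,p), 19.3 kcal/mol at ωB97X-D/def2-TZVP and 14.0 kcal/mol at PBE0-D3(BJ)/def2-TZVP. The blind forecast of 13.0 kcal/mol for the barrier in electronic energy above the complex of the two partners at PBE0-D3(BJ)/def2-TZVP//B3LYP-D3(BJ)/def2-SVP in the gas phase proved 1.0 kcal/mol too low, which counts as a hit. On the same geometries the more reliable ωB97M-V/def2-TZVP gives this step a barrier of 18.3 kcal/mol and a reaction energy of -45.6 kcal/mol.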